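`C[C:6](O[C:5](C)(C)[CH:3]=O)=[O:1]`

Where do the bonds of this step change? They change in a ring of four atoms at the saddle point, C3, C5, C6 and O1, and you can pick out all four in the reaction as drawn: `C[C:6](O[C:5](C)(C)[CH:3]=O)=[O:1]>>C[C@@:6]1([O:1][CH:3]=O)O[C:5]1(C)C`. The class of this step gathers steps that start from one molecule, drawn from two public data sets and recomputed at one level, in each of which, as here, a carbon-carbon bond forms, a carbon-oxygen bond forms, a carbon-carbon bond breaks and a carbon-oxygen double bond becomes a single bond. For the class it counts which bonds change and which of them share an atom, nothing else in the molecule; no member has more than 10 non-hydrogen atoms. What is the reactant? It is an ester, `C[C:6](=[O:1])O[C:5](C)(C)[CH:3]=O`, whose alcohol carbon C5 also carries an aldehyde group. C6 is the carbonyl carbon of the ester: it bears a methyl group, the doubly bonded O1 and the ester oxygen bonded to C5. C5 bears two methyl groups beside that ester oxygen and C3. C3 is the aldehyde carbon, with one hydrogen and its own doubly bonded oxygen. Which bonds change? C5-C3 breaks, C5-C6 forms, C3-O1 forms and C6-O1 drops to a single bond. What is new in the product, `C[C:5]1(C)O[C@@:6]1(C)[O:1][CH:3]=O`? The ester oxygen, C5 and C6 make up a three-membered ring, an epoxide. C6 now carries O1, and O1 carries C3 as a formate group. C6 is a stereocentre in the drawing. One level throughout, B3LYP-D3(BJ)/def2-SVP, gas phase, geometries and harmonic frequencies included; in this class one molecule passes through the saddle point; each barrier is taken from the minimum at the reactant end of the path. No vibration is ever at rest; what all of them keep at absolute zero is the zero-point energy, and its change enters the barrier. This step's barrier: 82.2 kcal/mol in electronic energy, 80.4 kcal/mol with zero-point energy; the correction is -1.8 kcal/mol. Over 118 counted steps of the class: a median correction of -2.3 kcal/mol, -3.8 kcal/mol to -1.5 kcal/mol for four in five; this step's correction lies inside that range. To estimate a further step of this class, take 2.3 kcal/mol off its electronic barrier and expect to be within 1.5 kcal/mol, as for at least four in five counted steps. The rule's answer for this step is 79.9 kcal/mol, the calculated barrier 80.4 kcal/mol; they part by 0.5 kcal/mol: inside the margin.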